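I start with the drawing: `COC(=O)[N-:3][N+:9](C)=[CH2:5].Clc1cccc([C:7]#[CH:2])c1>>COC(=O)[N:3]1[N:9](C)[CH2:5][CH:2]=[C:7]1c1cccc(Cl)c1`. I read the left molecule atom by atom. N3 carries a formal negative charge and the ester group. N3 is bonded to N9. N9 carries a formal positive charge and a methyl group, and it is double-bonded to C5. C5 is a methylene carbon with two hydrogens. Now the other molecule. C7 and C2 are the two alkyne carbons. C7 carries the chlorophenyl ring. C2 is the terminal carbon and carries one hydrogen. Now the right side. C5 is joined to C2, and N3 is joined to C7. I count two new bonds, C5-C2 and N3-C7. C5-N9 drops to a single bond. C2-C7 is drawn triple on the left and double on the right. The drawn product holds a five-membered ring.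

The step drawn here, read from left to right, is a 1,3-dipolar cycloaddition of an azomethine imine to an alkyne.

Two things stay open for me: the place of the transition state on the path, and the timing of C5-C2 and N3-C7. I need the terms for the numbers now. Here, unless the sentence names something else, read every energy as electronic energy at B3LYP-D3(BJ)/def2-SVP in the gas phase and every barrier as measured from the complex of the two partners. Also, the bond orders are of Wiberg's kind, in the IAO basis and the charges are IAO charges.

I look at C5 and C2, and at N3 and C7. 1% into the stretch of the path in which the bonds change, the electronic energy at B3LYP-D3(BJ)/def2-SVP in the gas phase stands at 4.2 kcal/mol above the complex of the two partners; C5-C2 is 2.64 Å long (bond order 0.07), N3-C7 is 2.75 Å long (0.04).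

Now the saddle point. Where does the transition state lie? The transition state comes at 28% of the stretch of the path in which the bonds change. How high is that point? The calculation gives an 8.7 kcal/mol barrier in electronic energy above the complex of the two partners at B3LYP-D3(BJ)/def2-SVP in the gas phase. Beside it stands a 13.4 kcal/mol barrier in electronic energy above the complex of the two partners at ωB97M-V/def2-TZVP//B3LYP-D3(BJ)/def2-SVP in the gas phase.

I stay at this saddle point. Which of the two new bonds has come further there? At the transition state, N3-C7 is less advanced than C5-C2. And how far have the bond changes come overall? Judged by how far the bond changes have come at the transition state, 24% on average (under 40% early, over 60% late), the transition state is early; the per cent of the stretch says where it lies on the way, which is another measure.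

Next I take the timing. Do C5-C2 and N3-C7 change together or one after the other? Along the path C5-C2 changes before N3-C7. Where does each bond reach the midpoint of its change? C5-C2 has made half of its change by 36% of the stretch of the path in which the bonds change, and N3-C7 has made half of its change by 69% of that stretch. I note the shape too: the path has a single stage.

I return to C5 and C2, and to N3 and C7. 99% into the stretch of the path in which the bonds change, the electronic energy at B3LYP-D3(BJ)/def2-SVP in the gas phase stands at 38.1 kcal/mol below the complex of the two partners; C5-C2 is 1.53 Å long (bond order 0.99), N3-C7 is 1.55 Å long (0.94). At 99% of that stretch the path is not yet at its end: the energy there lies 18.2 kcal/mol above the minimum at the product end of the path. The step has a reaction energy of -56.3 kcal/mol in electronic energy between the minima at the two ends of the path at B3LYP-D3(BJ)/def2-SVP in the gas phase.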